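In `CO[B:7](OC)[CH2:9]/[CH:1]=[CH:3]/c1ccc(Cl)cc1>>CO[B:7](OC)[C@@H:3](c1ccc(Cl)cc1)[CH:1]=[CH2:9]`, B7-C3 has to form and B7-C9 has to break. The step drawn here, read from left to right, is a 1,3-borotropic shift of an allylboron compound. The reactant is a neutral boron compound with three substituents on boron. B7 carries two methoxy groups, each attached through its oxygen, and as its third substituent the methylene carbon C9. C9 bears two hydrogens and is joined by a single bond to C1. C1 bears one hydrogen and is double-bonded to C3, and this double bond is drawn trans, with C9 on one end and the aryl group on the other. C3 bears one hydrogen and a benzene ring, and that ring carries a chlorine atom para to C3. The three carbons C9, C1 and C3 form the allyl chain: boron stands on C9 at one end of it, and the aryl group stands on C3 at the other end. No atom bears a formal charge on either side of the arrow. Across the arrow, B7-C9 breaks and B7-C3 forms, and boron ends up on the carbon that carries the aryl group. C9-C1 rises to a double bond and C1-C3 drops to a single bond in the same step. In the product, C9 is the terminal methylene of a vinyl group, and C3 bears four different substituents: B7, the aryl group, the vinyl carbon C1 and a hydrogen. C3 is now a stereocentre, drawn with one defined configuration. B7 keeps both methoxy groups. On geometries from B3LYP-D3(BJ)/def2-SVP throughout: electronic energies in the gas phase, with barriers from the reactant at its lowest located minimum. Between B3LYP/def2-SVP and B3LYP-D3(BJ)/def2-SVP this step's barrier moves by -2.7 kcal/mol: from 45.5 kcal/mol to 42.8 kcal/mol. In its class, 47 steps computed alike, the same change comes to -2.5 kcal/mol in the median and to between -3.0 kcal/mol and -1.5 kcal/mol in eight of ten: this step lies inside that span. In eight of ten or more of these steps the class's median, added to the barrier at B3LYP/def2-SVP, gave the barrier at B3LYP-D3(BJ)/def2-SVP to within 1.0 kcal/mol: on a next step of the class computed alike allow for that much. For this step the sum is 43.0 kcal/mol and the barrier at B3LYP-D3(BJ)/def2-SVP 42.8 kcal/mol: 0.2 kcal/mol apart, within the allowance.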